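How does this isoxazole rearrange, which bonds change, and how far is the barrier of the step corrected?

Start with the groups on the reacting atoms in the drawing: `CC(C)(O)[c:8]1o[n:9][c:3](C)[cH:7]1>>CC(C)(O)[C:8]12O[N:9]1[C:3](C)=[CH:7]2`. A carbon-nitrogen bond forms, an aromatic carbon-carbon bond becomes a double bond, an aromatic carbon-carbon bond becomes a single bond, an aromatic carbon-nitrogen bond becomes a single bond, an aromatic carbon-oxygen bond becomes a single bond and an aromatic nitrogen-oxygen bond becomes a single bond: this step and the other members of its class, steps that start from one molecule, taken from two public data sets and computed anew, share this pattern of bonds. The class takes in which changing bonds share an atom and leaves out all else in a structure; in size the members go up to 10 non-hydrogen atoms.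

The reactant is an isoxazole, a five-membered aromatic ring that runs from C8 to the ring oxygen, then N9, C3, C7 and back to C8. C8 carries a side-chain carbon that bears a hydroxyl group and two methyl groups. C3 carries one methyl group. C7 carries one hydrogen. N9 carries no substituent: its two neighbours are the ring oxygen and C3. C8 and N9 are separated by the ring oxygen on one side of the ring and by C7 and C3 on the other.

The one bond that forms is C8-N9, drawn across the ring. C8-C7 drops to a single bond. C3-C7 rises to a double bond. C3-N9 drops to a single bond. The bonds from the ring oxygen to C8 and N9 are aromatic on the left of the drawing and single on the right.

The product is a bicycle whose two rings share the new bond: a three-membered ring of C8, the oxygen and N9, and a four-membered ring of C8, N9, C3 and C7. Neither ring is aromatic as drawn. C8 now bears four neighbours: the oxygen, N9, C7 and the side-chain carbon. N9 now bears three: the oxygen, C8 and C3.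

In this class one molecule passes through the saddle point; level, geometries and harmonic frequencies: B3LYP-D3(BJ)/def2-SVP, gas phase; both barriers count from the minimum at the reactant end of the path. A barrier with zero-point energy is the electronic barrier plus the change in the energy that vibrations retain at absolute zero. This step's barrier: 94.4 kcal/mol in electronic energy, 90.7 kcal/mol with zero-point energy; the correction is -3.7 kcal/mol. Over 32 counted steps of the class: a median correction of -3.2 kcal/mol, -3.6 kcal/mol to -2.5 kcal/mol for four in five; this step's correction lies under that range. An estimate for a further step of the class: its electronic barrier with 3.2 kcal/mol taken off, give or take 0.7 kcal/mol; at least four counted steps in five bear that out. For this step the median correction gives 91.2 kcal/mol, the computed barrier 90.7 kcal/mol: a gap of 0.5 kcal/mol, inside the margin; the margin is the longer of that range's two sides from the median, so a step beyond the end nearer the median can still lie inside it.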